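The forecaster's eye went at once to the charges drawn in `C=C/[CH:2]=[N+:5](/C)[CH2-:6].NC(=O)[CH:9]=[CH2:3]>>C=C[C@H:2]1[N:5](C)[CH2:6][CH2:3][C@@H:9]1C(N)=O`, a positive N5 with a negative C6 right beside it. As drawn, from left to right, this step is a 1,3-dipolar cycloaddition of an azomethine ylide to an alkene. Partner A is `C=C/[CH:2]=[N+:5](\[CH2-:6])C`, which bears C2, N5 and C6, and partner B is `[CH2:3]=[CH:9]C(N)=O`, which bears C3 and C9.

Read the drawing atom by atom. Partner A has a vinyl group on C2, a methyl group on N5, and a bare methylene end at C6. Partner B has the carbamoyl group on C9, and C3 is its terminal methylene. Two new bonds are drawn, C2-C9 and C6-C3, and they close a five-membered ring of C2, N5, C6, C3 and C9. On the way, C2-N5 drops to a single bond and C9-C3 drops to a single bond.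

The forecaster pictured partner A as the electron-rich side and partner B as the electron-poor one. The forecaster reasoned that the amide on C9 would pull density away from C3. C3 should then be the natural site for the first contact. The forecaster argued that C6 would carry most of the negative charge of partner A. C2 should be the more reluctant end, because its charge would spread into the vinyl group. The forecaster concluded that C6-C3 would be the shorter forming bond at the transition state and that C2-C9 would stay longer. The forecaster expected a fast step. The vinyl group should steady partner A somewhat and would push the barrier up a little. Zero-point energy should add a bit more. The forecaster expected an early transition state on the way to the ring.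

Now for the calculation. What follows is electronic energy with zero-point energy at ωB97M-V/def2-TZVP on geometries from B3LYP-D3(BJ)/def2-SVP in the gas phase, with each barrier counted from the separated molecules, wherever nothing else is named. What does the whole step pay out once the ring is closed? The two sides of the drawn reaction come with a reaction energy of -64.9 kcal/mol in electronic energy with zero-point energy between the separate, relaxed molecules of the two sides at ωB97M-V/def2-TZVP//B3LYP-D3(BJ)/def2-SVP in the gas phase.

How high is the pass on the way there? The climb to the saddle point comes in two counts. The first is a barrier of 2.9 kcal/mol in electronic energy with zero-point energy above the complex of the two partners at ωB97M-V/def2-TZVP//B3LYP-D3(BJ)/def2-SVP in the gas phase. The second is a barrier of -5.8 kcal/mol in electronic energy with zero-point energy above the separated molecules at ωB97M-V/def2-TZVP//B3LYP-D3(BJ)/def2-SVP in the gas phase. The blind forecast of 9.0 kcal/mol for the barrier in electronic energy with zero-point energy above the separated molecules at ωB97M-V/def2-TZVP//B3LYP-D3(BJ)/def2-SVP in the gas phase proved 14.8 kcal/mol too high. The minus sign means that the saddle point lies below the separated molecules, which first bind to a complex 8.7 kcal/mol below them.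

Next comes the saddle point itself, and what the atoms are doing there. It carries a single imaginary frequency of 251i cm-1, and the path runs in one stage. The optimised structure is endo, with the amide carbonyl group s-cis to the reacting C9-C3 double bond, and with the reacting atoms forming a ring of five atoms.

How far apart do the two pairs of carbons stand? On the side of the vinyl group, the optimised structure has C2-C9 at 2.73 Å at the transition state. The forecast of 2.50 Å for C2-C9 proved 0.23 Å too short. In the finished ring the same pair ends up with C2-C9 at 1.56 Å at the product end of the path. On the side of the methylene end, the optimised structure has C6-C3 at 2.30 Å at the transition state. The forecast of 2.15 Å for C6-C3 proved 0.15 Å too short, which counts as a hit. The finished ring there has C6-C3 at 1.53 Å at the product end of the path. The motion over the pass divides up as well: C2-C9 makes up 13% of the stretching of the two forming bonds in the imaginary mode, and C6-C3 makes up 87% of the stretching of the two forming bonds in the imaginary mode.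

The frontier orbitals come next. Partner A brings the HOMO of partner A at -4.2 eV at B3LYP-D3(BJ)/def2-SVP and the LUMO of partner A at -0.9 eV at B3LYP-D3(BJ)/def2-SVP. Partner B brings the HOMO of partner B at -6.9 eV at B3LYP-D3(BJ)/def2-SVP and the LUMO of partner B at -1.0 eV at B3LYP-D3(BJ)/def2-SVP. Pairing these across the two molecules, the gap from the HOMO of partner B to the LUMO of partner A at B3LYP-D3(BJ)/def2-SVP, 6.0 eV, is larger than the gap from the HOMO of partner A to the LUMO of partner B at B3LYP-D3(BJ)/def2-SVP, 3.2 eV.

What remains is the electrons in the bonds. By bond order is meant the Wiberg bond order in the IAO basis, by charge the IAO charge, at B3LYP-D3(BJ)/def2-SVP. On the charge between the two molecules, partner A has given up 0.19 e of charge at the transition state, and partner B has taken up 0.19 e of charge at the transition state. The two new bonds show a bond order of 0.13 for C2-C9 at the transition state and a bond order of 0.31 for C6-C3. In the old framework the structure has a bond order of 1.32 for C2-N5, a bond order of 1.62 for C9-C3 and a bond order of 1.32 for N5-C6. Measured against the finished ring, C2-C9 has made 10% of its change in bond order, and C6-C3 has made 26% of its change in bond order. On average the two forming bonds stand at 18% of their change in bond order, with a synchronicity of 0.56 at the transition state. Along the path C6-C3 changes before C2-C9.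

Where on the road to the ring does the saddle point stand? The blind forecast that the transition state would be early holds: the transition state is early.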